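The bonds to be made and broken are read from `O=C(C(F)(F)F)[C:3]([CH:5]=[CH2:6])=[N+:9]=[N-:4]>>O=C(C(F)(F)F)[C:3]1=[CH:5][CH2:6][N:4]=[N:9]1`. C6-N4 forms: it joins the methylene end of the vinyl group to the terminal nitrogen of the diazo unit, two atoms that are unbonded in the reactant. No pair of atoms joined in the reactant comes apart in the product, so nothing breaks outright, and the remaining changes are changes of bond order. C5-C3 rises to a double bond, and C6-C5 drops to a single bond. N9-N4 is drawn as a double bond on both sides of the arrow. The bond between the diazo carbon and the inner nitrogen is drawn double on the left and single on the right. The step drawn here, read from left to right, is a 1,5-electrocyclisation of a vinyldiazo compound to a 3H-pyrazole.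

The reactant and the product are isomers. In the reactant, C6, C5, C3, N9 and N4 make an unbranched chain, and C6-N4 joins its two ends, so a five-membered ring closes. Going round that ring in the product, the atoms run C3, C5, C6, N4, N9 and back to C3. The ring holds two double bonds, one between C3 and C5 and one between N4 and N9, and C6 is the one ring atom that has no double bond. The reactant carries formal charges, plus on N9 and minus on N4, whereas the product is drawn with none.

The groups on these atoms are few. C6 bears two hydrogens on both sides of the arrow, as a vinyl terminus on the left and as a ring methylene on the right. C5 bears one hydrogen on both sides. N9 and N4 carry no substituent at all. C3 has no hydrogen: its one substituent outside the chain is a carbonyl group, and the carbonyl carbon bears a trifluoromethyl group with its three fluorine atoms. This trifluoroacetyl group therefore sits directly on C3, at the middle of the chain, and it stays attached there in the product, where C3 is a ring atom bonded to N9.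

At B3LYP-D3(BJ)/def2-SVP in the gas phase: electronic energies, counted from the minimum at the reactant end of the path; a bond's progress is the share made of its change in Wiberg bond order between the path's two ends. 29.1 kcal/mol up to the saddle point, +2.3 kcal/mol from end to end of the path. The saddle point in numbers: C6-N4 2.11 Å (bond order 0.49). There the forming bond has come 45% of its way; in its class, 58 steps computed alike, the median is 41% and eight of ten lie between 38% and 43%: this step lies over the upper end of that span. Of these steps the half with a reaction energy of -2.4 kcal/mol or under has its saddle points at a median of 40%, the other half at 42%: in this class the bonds have come less far at the saddle points of the steps with the lower reaction energies; this step is of the half with the higher reaction energies. Its class beside two others computed alike, in the order of their median reaction energies; each gives that median and the median of how far the bonds have come at the saddle points: 145 steps of the kind a 1,3-dipolar cycloaddition of an azide to an alkyne: -66.6 kcal/mol, 22%; 45 steps of the kind a 1,3-dipolar cycloaddition of an azimine to an alkene: -26.9 kcal/mol, 39%; this step's own class, 58 steps: -2.4 kcal/mol, 41%. In this step's class the bonds have come within 3 points of the class's median in eight of ten or more of the steps: so much to allow for on a next step of the class; less far the lower that next step's reaction energy. With the geometries unchanged, a better level, ωB97M-V/def2-TZVP, gives this step a reaction energy of -5.2 kcal/mol. In electronic energy the step is therefore downhill, not uphill. At ωB97M-V/def2-TZVP the median reaction energy for this step's class would be about -9 kcal/mol in place of -2.4 kcal/mol.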